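Which carbon of the triple bond in `[CH:7]#[C:2]C(C)(C)C(=O)C(F)(F)F` takes the sulfur of `C[S:9][OH:6]`, and what barrier goes with each choice?

The bonds to be made and broken are these. On either path O6-H6 breaks, H6 moves to one carbon of the triple bond, and S9 forms a new bond to the other carbon. The two carbons differ as drawn. C2 is the inner carbon, joined to a carbon that carries two methyl groups and a carbonyl group with a trifluoromethyl group on it. C7 is the terminal carbon and holds one hydrogen of its own. The partner brings S9 with its methyl group, and O6 stands between S9 and H6.

One way, C2-S9 forms and C7-H6 forms, in the reaction `CC(C)(C(=O)C(F)(F)F)[C:2]#[CH:7].C[S:9][OH:6]>>CC(C)(C(=O)C(F)(F)F)[C:2](=[CH2:7])[S@:9](C)=[O:6]`. This is the sulfur at more substituted carbon path. Its product, `[CH2:7]=[C:2]([S@:9](C)=[O:6])C(C)(C)C(=O)C(F)(F)F`, has S9 on C2 and a terminal methylene group at C7. The other way, C7-S9 forms and C2-H6 forms, in the reaction `CC(C)(C(=O)C(F)(F)F)[C:2]#[CH:7].C[S:9][OH:6]>>CC(C)(C(=O)C(F)(F)F)/[CH:2]=[CH:7]/[S@@:9](C)=[O:6]`. This is the sulfur at less substituted carbon path. Its product, `C[S@@:9](=[O:6])/[CH:7]=[CH:2]/C(C)(C)C(=O)C(F)(F)F`, has S9 on the terminal carbon C7, and C2 now carries the former H6. On both paths C2-C7 drops to a double bond and O6-S9 rises to a double bond.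

Three questions stand open. How far have the new bonds come at each transition state? How high is each barrier from the shared starting molecules? And what sets the two transition states apart?

Begin with the progress of the bonds, where the bond orders are of Wiberg's kind, in the IAO basis, at B3LYP-D3(BJ)/def2-SVP. At the saddle point of the path with S9 going to C2, C2-S9 has covered 47% of the way to its product bond order at the transition state of the sulfur at more substituted carbon path, and C7-H6 has covered 36% of the way to its product bond order. Turning to the path with S9 going to C7, C7-S9 has covered 49% of the way to its product bond order at the transition state of the sulfur at less substituted carbon path, and C2-H6 has covered 32% of the way to its product bond order.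

Next come the heights. The two paths leave from the same pair of molecules. The level is ωB97M-V/def2-TZVP//B3LYP-D3(BJ)/def2-SVP in the gas phase, the energies are given in electronic energy and a barrier is counted from the separated molecules, unless something else is named. Set side by side, from the sulfur at less substituted carbon path to the sulfur at more substituted carbon path the barrier in electronic energy above the separated molecules at ωB97M-V/def2-TZVP//B3LYP-D3(BJ)/def2-SVP in the gas phase goes down by 1.9 kcal/mol, from 12.6 kcal/mol to 10.7 kcal/mol. With both barriers in hand, the sulfur at more substituted carbon path is favoured over the sulfur at less substituted carbon path, of the paths computed. What of the products? The reaction energy in electronic energy between the separate, relaxed molecules of the two sides at ωB97M-V/def2-TZVP//B3LYP-D3(BJ)/def2-SVP in the gas phase on the sulfur at less substituted carbon path, -32.1 kcal/mol, and that on the sulfur at more substituted carbon path, -31.8 kcal/mol, are about the same.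

Now the transition states themselves. How far along the path does each one stand? The transition state is early in both paths. On overall progress, the two paths are about the same in the mean share of their change in bond order that the three forming and breaking bonds have made and the share of its change in bond order that O6-H6 has made, all at the transition state. What differs is the balance among the bonds. How evenly do the bonds move on each path? The synchronicity at the transition state of the sulfur at more substituted carbon path, 0.91, is larger than that at the transition state of the sulfur at less substituted carbon path, 0.85. Which bond has come furthest on the path with S9 going to C7? At the transition state of the sulfur at less substituted carbon path, C7-S9 is further along than C2-H6, and at the transition state of the sulfur at less substituted carbon path, C7-S9 is further along than O6-H6. And how do the two bonds to H6 stand against each other there? O6-H6 and C2-H6 are about equally far along at the transition state of the sulfur at less substituted carbon path. And O6-H6 against C7-H6 on the other path? O6-H6 and C7-H6 are about equally far along at the transition state of the sulfur at more substituted carbon path.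

A second pair of barriers remains: the barrier in electronic energy above the separated molecules at B3LYP-D3(BJ)/def2-SVP in the gas phase on the sulfur at more substituted carbon path, 3.6 kcal/mol, is lower than that on the sulfur at less substituted carbon path, 6.4 kcal/mol.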